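Start with the anion `Clc1ccccc1[C:1]1([C:7](=[O:5])[N-:8][Br:9])CC1`. C1 is a carbon of a three-membered ring, it carries a chlorophenyl group with the chlorine next to the point of attachment, and its remaining bond goes to the carbonyl carbon C7. C7 also holds O5 and N8, and N8 bears the negative charge and the bromine Br9. The whole step as drawn is `Clc1ccccc1[C:1]1([C:7](=[O:5])[N-:8][Br:9])CC1>>Clc1ccccc1[C:1]1([N:8]=[C:7]=[O:5])CC1.[Br-:9]`. As drawn, from left to right, this step is a Hofmann rearrangement of an N-haloamide anion to an isocyanate and a halide ion.

Reading across the arrow, C1-N8 forms, C1-C7 breaks and N8-Br9 breaks, and the bromine leaves as `[Br-]`. In the product `[O:5]=[C:7]=[N:8][C:1]1(c2ccccc2Cl)CC1`, C7-N8 rises to a double bond. For anyone planning around this step, the open questions are plain. Does all this happen in one go, or does the bromine leave and the carbon shift over in a separate stage? How far has each bond come at the saddle point? Where does the negative charge go?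

The path runs in one stage. The three key distances at the saddle point come out as 2.05 Å for C1-N8 and 1.69 Å for C1-C7 and 2.56 Å for N8-Br9 at the transition state. The breaking bonds start from a C1-C7 distance of 1.54 Å at the reactant end of the path and an N8-Br9 distance of 1.95 Å. The finished molecule has a C1-N8 distance of 1.43 Å at the product end of the path.

Lengths are one thing, but how far has each bond come? Bond orders are Wiberg bond orders in the IAO basis and charges are IAO charges. N8-Br9 stands at 65% of its change in bond order at the transition state. Of the two bonds at C1, C1-N8 stands at 27% of its change in bond order and C1-C7 stands at 36% of its change in bond order. And the sequence? Along the path C1-N8 lags behind N8-Br9. Where does the saddle point lie between the two ends? The saddle point is central, and on average the three forming and breaking bonds stand at 43% of their change in bond order at the transition state.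

Now the charge. The calculation has a charge of -0.09 e on Br9 at the reactant end of the path and a charge of -0.71 e on Br9 at the transition state. Alongside that stand a charge of -0.58 e on N8 at the reactant end of the path and a charge of -0.35 e on N8 at the transition state.

How high is the climb, and where does the step end? Unless something else is named, an energy here is an electronic energy at B3LYP-D3(BJ)/ma-def2-SVP (with p functions on hydrogen) in a conductor-like polarizable continuum model of water and a barrier is counted from the minimum at the reactant end of the path; the geometries were optimised in that medium too. The calculation gives a 15.2 kcal/mol barrier above the minimum at the reactant end of the path, in electronic energy at B3LYP-D3(BJ)/ma-def2-SVP (with p functions on hydrogen) in a conductor-like polarizable continuum model of water. The step closes with a reaction energy that comes to -41.8 kcal/mol between the minima at the two ends of the path, in electronic energy at B3LYP-D3(BJ)/ma-def2-SVP (with p functions on hydrogen) in a conductor-like polarizable continuum model of water.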